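Start with what is drawn in `[H]/N=C\[N:9](O)[CH2:4][O:3][CH:1]=C`. N9 carries a hydroxyl group, the carbon of a formimidoyl group with its imine nitrogen and hydrogen, and the methylene carbon C4. C4 is bonded on its other side to O3, and O3 is bonded to C1, the inner carbon of a vinyl group. N9 and C1 are thus kept apart by a two-atom bridge, C4 and O3.

The products are `[O:3]=[CH2:4]` and `[H]/N=C\[N:9](O)[CH:1]=C`. The bridge leaves as formaldehyde and the vinyl group ends up directly on nitrogen. Reading the change bond by bond: N9-C1 forms, C1-O3 breaks, C4-N9 breaks, and C4-O3 rises to a double bond. The hydroxyl group, the imine part and the double bond of the vinyl group are drawn the same on both sides. At the saddle point the reacting atoms N9, C4, O3 and C1 form a ring of four atoms.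

For someone planning a synthesis the questions are plain ones. How high is the barrier for pushing formaldehyde out through this ring? What does the reaction energy come to? And how does the answer depend on the level chosen for the energy?

A word on conventions is needed at this point: what follows is electronic energy at B3LYP-D3(BJ)/def2-SVP in the gas phase wherever nothing else is named, with each barrier counted from the minimum at the reactant end of the path. The saddle point and the minima on both sides of it were optimised at that level, and the other levels are single points on those structures.

At the geometry's own level the calculation finds a barrier of 65.7 kcal/mol in electronic energy above the minimum at the reactant end of the path at B3LYP-D3(BJ)/def2-SVP in the gas phase. The two ends of the path are separated by a reaction energy of 12.2 kcal/mol in electronic energy between the minima at the two ends of the path at B3LYP-D3(BJ)/def2-SVP in the gas phase.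

Next comes the same level with the dispersion term left off, which returns a barrier of 67.7 kcal/mol in electronic energy above the minimum at the reactant end of the path at B3LYP/def2-SVP//B3LYP-D3(BJ)/def2-SVP in the gas phase. As for the shift, set against B3LYP-D3(BJ)/def2-SVP, B3LYP/def2-SVP//B3LYP-D3(BJ)/def2-SVP raises the barrier, counted from the minimum at the reactant end of the path, by 2.1 kcal/mol, both in electronic energy in the gas phase. Here the products come with a reaction energy of 12.5 kcal/mol in electronic energy between the minima at the two ends of the path at B3LYP/def2-SVP//B3LYP-D3(BJ)/def2-SVP in the gas phase.

The third level changes functional and basis set alike, and its single points yield a barrier of 64.5 kcal/mol in electronic energy above the minimum at the reactant end of the path at M06-2X/def2-TZVP//B3LYP-D3(BJ)/def2-SVP in the gas phase. With it goes a reaction energy of 14.0 kcal/mol in electronic energy between the minima at the two ends of the path at M06-2X/def2-TZVP//B3LYP-D3(BJ)/def2-SVP in the gas phase. For the barrier, set against B3LYP-D3(BJ)/def2-SVP, M06-2X/def2-TZVP//B3LYP-D3(BJ)/def2-SVP lowers the barrier, counted from the minimum at the reactant end of the path, by 1.2 kcal/mol, both in electronic energy in the gas phase.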